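In `O=Cc1ccc([C:6]#[N+:5][S-:2])cc1.Cl[C:7]#[CH:3]>>O=Cc1ccc(-[c:6]2[n:5][s:2][cH:3][c:7]2Cl)cc1` two bonds have to be made, C6-C7 and S2-C3, and none has to break outright. As drawn, from left to right, this step is a 1,3-dipolar cycloaddition of a nitrile sulfide to an alkyne. The nitrile sulfide holds a chain of three reacting atoms, C6, N5 and S2. C6 is joined to N5 by a triple bond, N5 is joined to S2 by a single bond, and the formal charges stand as plus on N5 and minus on S2. Beyond N5, C6 bears one substituent, a benzene ring, and this six-membered ring carries a formyl group at the position para to C6. Neither the benzene ring nor the formyl group has a labelled atom, and neither has a bond that changes as drawn. The alkyne is chloroethyne, a molecule of two carbon atoms joined by the triple bond C7-C3. C7 bears the chlorine atom and C3 bears the hydrogen atom, so the two ends of the alkyne differ. The drawing pairs them with the two ends of the chain in one particular way: C7, the carbon with chlorine, is bonded to C6, the carbon with the benzene ring, and C3, the carbon with hydrogen, is bonded to S2. Both new bonds link the two molecules. C6-N5 and C7-C3, each drawn as a triple bond in its reactant, stand as ring bonds in the product and each gives up part of its bonding. The product has a new five-membered ring, running through C6, N5, S2, C3 and C7, with nitrogen and sulfur as neighbours. In it C6 bears the formyl-substituted benzene ring, C7 the chlorine atom and C3 the hydrogen atom, while N5 and S2 carry no formal charge. Both barriers count from the separated molecules, at B3LYP-D3(BJ)/def2-SVP in the gas phase, with geometries and harmonic frequencies of that level; in this class two molecules meet at the saddle point. Vibrations keep half a quantum each even at absolute zero: the zero-point energy; its change on the way to the saddle point goes into the barrier. The barrier goes from 8.6 kcal/mol in electronic energy to 8.9 kcal/mol with zero-point energy: by +0.3 kcal/mol. 337 reactions counted for the class: a median correction of +0.5 kcal/mol, four in five between +0.3 kcal/mol and +0.8 kcal/mol. Among these reactions a correction of +0.5 kcal/mol brought the electronic barrier to the one with zero-point energy, within a margin of 0.3 kcal/mol, in at least four cases in five. Here: 8.6 kcal/mol plus 0.5 kcal/mol makes 9.1 kcal/mol, against 8.9 kcal/mol computed: 0.2 kcal/mol apart, inside the margin.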